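Question: what does the step `COC(OC)[C:9](=[O:1])[CH:7]=[C:5]=[O:4].C1C[C:10](=[O:2])C1>>COC(OC)[C:9]1=[CH:7][C:5](=[O:4])[O:2][C:10]2(CCC2)[O:1]1` join, and which bonds differ between its two sides?

Answer: on the left, C9 carries a dimethoxymethyl group and is double-bonded to O1; next to it stands C7, with one hydrogen, and C5 is the ketene carbon, double-bonded to C7 and to O4. C10 is the carbonyl carbon of the second molecule, double-bonded to O2 and flanked by two methylene groups of its ring.

The step drawn here, read from left to right, is a [4+2] cycloaddition of an alpha-oxoketene with a carbonyl compound to a 1,3-dioxin-4-one.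

The alpha-oxoketene `COC(OC)[C:9](=[O:1])[CH:7]=[C:5]=[O:4]` supplies the chain O1, C9, C7, C5 with O4 on its end, and the cyclobutanone `[O:2]=[C:10]1CCC1`, a four-membered ring of carbons with O2 outside it, supplies C10 and O2. The product `COC(OC)[C:9]1=[CH:7][C:5](=[O:4])[O:2][C:10]2(CCC2)[O:1]1` is a single molecule. Two bonds form: O1-C10 joins the ketone oxygen of the ketene to the carbonyl carbon of the cyclobutanone, and C5-O2 joins the ketene carbon to the carbonyl oxygen. These two new bonds close a six-membered ring of O1, C9, C7, C5, O2 and C10. No bond of the left side is gone from the right. C9-C7 rises to a double bond. O1-C9 drops to a single bond, C7-C5 drops to a single bond, and C10-O2 drops to a single bond. C5 carries O4 outside the new ring. C10 binds O1, O2 and two methylene carbons, and belongs to both the six-membered and the four-membered ring.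

The energies are electronic, in the gas phase; a reaction energy is the difference between the separate, relaxed molecules of the two sides; both levels are run on one set of geometries, from B3LYP-D3(BJ)/def2-SVP. From M06-2X/def2-TZVP to ωB97M-V/def2-TZVP this step's reaction energy goes from -29.8 kcal/mol to -28.1 kcal/mol: a shift of +1.7 kcal/mol. Among the 473 steps counted for this class, the shift has its median at +1.9 kcal/mol; +1.2 kcal/mol to +2.5 kcal/mol holds eight of ten; this step, one of those counted, lies inside that span. As to a further step of the class, the reaction energy at ωB97M-V/def2-TZVP is estimated as the one at M06-2X/def2-TZVP plus 1.9 kcal/mol, allowing 0.7 kcal/mol (how far that span reaches from its median); it is the shift's spread that the margin measures: how near either level comes to the true value is another matter. Worked on this step, -29.8 kcal/mol plus 1.9 kcal/mol makes -27.9 kcal/mol, where ωB97M-V/def2-TZVP gives -28.1 kcal/mol; the two values lie 0.2 kcal/mol apart, inside the margin.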